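Which bonds change when this ketene meets this alkene, and what barrier comes with that step?

Let us start with what sits on the reacting atoms in the reaction as drawn: `O=[C:9]=[CH:3]Cl.C1CO[CH:4]=[CH:1]C1>>O=[C:9]1[C@H:3](Cl)[C@H:1]2CCCO[C@@H:4]12`. The step drawn here, read from left to right, is a [2+2] cycloaddition of a ketene with an alkene to a cyclobutanone.

In the ketene, `O=[C:9]=[CH:3]Cl`, C9 is the central carbon: it holds one double bond to the oxygen and another to C3. C3 is the end carbon, and it bears one chlorine and one hydrogen. The alkene, `[CH:1]1=[CH:4]OCCC1`, is a ring of six atoms with one oxygen in it. Its double bond runs between C4 and C1, and each of these two carbons bears one hydrogen. C4 is bonded directly to the ring oxygen, and C1 is bonded to a methylene group. Three methylene groups lead from C1 round to that oxygen and complete the ring.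

Now the bonds. Two bonds form. C3-C1 joins the chlorine-bearing carbon of the ketene to the alkene carbon that carries the methylene group. C9-C4 joins the central ketene carbon to the alkene carbon that carries the ring oxygen. C3-C9 drops to a single bond, and C4-C1 drops to a single bond. The double bond from C9 to its oxygen stays as drawn.

The product holds a new four-membered ring of C9, C3, C1 and C4, fused to the six-membered ring along C4-C1. C9 is now a ring carbonyl carbon, and C3 keeps its chlorine and hydrogen.

The geometries come from B3LYP-D3(BJ)/def2-SVP; the barriers, electronic energies in the gas phase, count from the separated molecules. +5.3 kcal/mol: by so much this step's barrier moves from B3LYP-D3(BJ)/def2-SVP, 18.1 kcal/mol, to ωB97M-V/def2-TZVP, 23.4 kcal/mol. Over 87 steps of the class, computed alike, that change has a median of +5.5 kcal/mol; its middle eight tenths run from +4.8 kcal/mol to +6.7 kcal/mol: this step lies inside that span. The barrier at B3LYP-D3(BJ)/def2-SVP with the class's median added came within 1.2 kcal/mol of the barrier at ωB97M-V/def2-TZVP in eight of ten or more of these steps: allow for as much on a next step of the class. On this step itself 18.1 kcal/mol with the median added gives 23.6 kcal/mol, 0.2 kcal/mol from the 23.4 kcal/mol at ωB97M-V/def2-TZVP: within that allowance; with nothing added the two barriers lie 5.3 kcal/mol apart; this step is itself among the 87 steps counted.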